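A methyl group sits on each reacting carbon of `C[CH3:4].[H]/N=[C:1](\C)[NH2:7]>>[H]/N=[C:1](\C)[CH2:4]C.[NH3:7]`: on C4 of ethane and on C1 of acetamidine. A carbon-carbon bond forms, a hydrogen-nitrogen bond forms, a carbon-hydrogen bond breaks and a carbon-nitrogen bond breaks: this step and the other members of its class, steps that start from two molecules, taken from a public data set and computed anew, share this pattern of bonds. The class takes in which changing bonds share an atom and leaves out all else in a structure; in size the members go up to 10 non-hydrogen atoms. C4 is saturated: beside the methyl group it carries three hydrogens, among them H4. C1 is the carbon of the amidine unit: beside its methyl group it holds a double bond to a nitrogen bearing one hydrogen, and a single bond to N7. N7 is the nitrogen of an amino group and carries two hydrogens. Both molecules are uncharged as drawn, and neither contains a ring. Two bonds break and two form, in two pairs that share an atom. At hydrogen H4, C4-H4 breaks and N7-H4 forms. At carbon C1, C1-N7 breaks and C1-C4 forms. At the saddle point C1, C4, H4 and N7 make up a ring of four atoms, each of them in two of the changing bonds. The imine product holds an ethyl group on C1, with C4 as its methylene carbon, where the amidine held the amino group. The second product is ammonia, in which N7 bears the former H4 beside its two original hydrogens. In this class two molecules meet at the saddle point; its barriers here are measured from the separated molecules, at B3LYP-D3(BJ)/def2-SVP, on that level's own geometries and harmonic frequencies, each gas ideal at 1 atm, 298.15 K. The Gibbs free energy of activation is the electronic barrier plus the changes in zero-point energy and thermal enthalpy, plus the entropy term, which is minus the temperature times the change in entropy. In free energy the barrier of this step reads 88.9 kcal/mol, in electronic energy 79.7 kcal/mol: they differ by the correction, +9.2 kcal/mol. At the saddle point the two partners travel and tumble as one body; the free motion that is lost shows in the entropy term, +11.4 kcal/mol by itself. Over 130 counted steps of the class: a median correction of +9.7 kcal/mol, +8.3 kcal/mol to +11.2 kcal/mol for four in five; this step's correction lies inside that range. With 9.7 kcal/mol added, the electronic barrier met the barrier in free energy within 1.5 kcal/mol in at least four of five counted steps; the same serves for a further step of the class. This step's own sum, 89.4 kcal/mol, misses the computed 88.9 kcal/mol by 0.5 kcal/mol: inside the margin.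

How often such an estimate holds was counted on some computed cases of the class; for further cases it may hold less often.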